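Let us take this step slowly, and you begin with the drawing. The reactant is `C[C@@H:6]([C:4](O)=[O:1])[NH:8]N`. Look at C6: it carries a methyl group, a hydrogen, the carboxylic acid carbon C4 and the nitrogen N8. What sits on N8? One hydrogen and a further amino nitrogen. And on C4? A hydroxyl group and the doubly bonded oxygen O1.

Now the product, `C[C@H:6]1[O:1][C@@:4]1(O)[NH:8]N`. Which atoms have changed partners? N8 has left C6 and is now attached to C4, while O1 is attached to C6. Read as bonds: C6-N8 breaks, N8-C4 forms, C6-O1 forms, and C4-O1 drops to a single bond. In the drawn product C6, O1 and C4 make a ring of three atoms, and C4 carries the hydroxyl group and the nitrogen chain.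

How are the reacting atoms arranged at the saddle point? O1, C4, C6 and N8 form a ring of four atoms there.

You now have the step, and the open questions are about energy. How high is the barrier? What does each level give for it, and by how much does each one differ from the level of the geometries? Before any energy you need the convention: the level is B3LYP-D3(BJ)/def2-SVP in the gas phase and the energies are given in electronic energy, unless something else is named; a barrier is counted from the minimum at the reactant end of the path.

On the optimised structures themselves the calculation finds a barrier in electronic energy above the minimum at the reactant end of the path at B3LYP-D3(BJ)/def2-SVP in the gas phase that comes to 77.7 kcal/mol. What do the other levels give? A single point yields a barrier in electronic energy above the minimum at the reactant end of the path at B3LYP/def2-SVP//B3LYP-D3(BJ)/def2-SVP in the gas phase that comes to 77.4 kcal/mol. Next you have a barrier in electronic energy above the minimum at the reactant end of the path at M06-2X/def2-TZVP//B3LYP-D3(BJ)/def2-SVP in the gas phase that comes to 84.1 kcal/mol. The remaining level returns a barrier in electronic energy above the minimum at the reactant end of the path at ωB97M-V/def2-TZVP//B3LYP-D3(BJ)/def2-SVP in the gas phase that comes to 81.9 kcal/mol.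

Now the reaction energies, in the same order. The geometry's own level has a reaction energy in electronic energy between the minima at the two ends of the path at B3LYP-D3(BJ)/def2-SVP in the gas phase that comes to 37.1 kcal/mol. Then comes a reaction energy in electronic energy between the minima at the two ends of the path at B3LYP/def2-SVP//B3LYP-D3(BJ)/def2-SVP in the gas phase that comes to 36.2 kcal/mol. After it stands a reaction energy in electronic energy between the minima at the two ends of the path at M06-2X/def2-TZVP//B3LYP-D3(BJ)/def2-SVP in the gas phase that comes to 33.1 kcal/mol. The list closes with a reaction energy in electronic energy between the minima at the two ends of the path at ωB97M-V/def2-TZVP//B3LYP-D3(BJ)/def2-SVP in the gas phase that comes to 34.7 kcal/mol.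

Finally the shifts of the barrier, level by level. In electronic energy in the gas phase, the change from B3LYP-D3(BJ)/def2-SVP to B3LYP/def2-SVP//B3LYP-D3(BJ)/def2-SVP moves the barrier, counted from the minimum at the reactant end of the path, by 0.3 kcal/mol, which counts as about the same. In electronic energy in the gas phase, the change from B3LYP-D3(BJ)/def2-SVP to M06-2X/def2-TZVP//B3LYP-D3(BJ)/def2-SVP raises the barrier, counted from the minimum at the reactant end of the path, by 6.4 kcal/mol. In electronic energy in the gas phase, the change from B3LYP-D3(BJ)/def2-SVP to ωB97M-V/def2-TZVP//B3LYP-D3(BJ)/def2-SVP raises the barrier, counted from the minimum at the reactant end of the path, by 4.2 kcal/mol.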